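A: Start from `C[Si](C)(C)/[CH:1]=[CH:8]/[CH2:3][O:5][C:9]#[N:6]`. C1 carries the trimethylsilyl group and is doubly bonded to C8. C3 is a methylene joined to O5, and O5 bears the cyano carbon C9 with N6 at its end.
B: Which bonds have to change to reach `C[Si](C)(C)[C@H:1]([CH:8]=[CH2:3])[N:6]=[C:9]=[O:5]`?
A: N6-C1 forms and O5-C3 breaks. C8-C1 drops to a single bond, C9-N6 drops to a double bond, and C3-C8 and O5-C9 rise to double bonds. The reacting atoms form a ring of six at the transition state.
B: What would one expect for the energies from the structures alone?
A: The forecaster reasoned that the product side should be much more stable, since oxygen would end up doubly bonded to carbon. It thought that trading an internal alkene for a terminal one would cost something. For the climb, the forecaster assumed that rearrangements of this family would be facile. It reasoned that silicon on the terminal carbon should stabilise developing positive character there, but it mistook the site of silicon's well-known stabilising effect, which is the β carbon and not the carbon that bears the silicon.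
B: Then fix the convention.
A: For everything that comes now, the level is ωB97M-V/def2-TZVP//B3LYP-D3(BJ)/def2-SVP in the gas phase and the energies are given in electronic energy, unless something else is named; a barrier is counted from the reactant at its lowest located minimum. The saddle point stands as a 16.9 kcal/mol barrier in electronic energy above the reactant at its lowest located minimum at ωB97M-V/def2-TZVP//B3LYP-D3(BJ)/def2-SVP in the gas phase.
B: And the verdict on that height?
A: The blind forecast of 22.0 kcal/mol for the barrier in electronic energy above the reactant at its lowest located minimum at ωB97M-V/def2-TZVP//B3LYP-D3(BJ)/def2-SVP in the gas phase lies 5.1 kcal/mol over the calculated value.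
B: Now the kinds of energy. What is the zero-point term?
A: It is the vibrational energy that a molecule keeps even in its lowest vibrational state.
B: Put it in.
A: With that correction, going from electronic energy to electronic energy with zero-point energy at B3LYP-D3(BJ)/def2-SVP in the gas phase lowers the barrier, counted from the reactant at its lowest located minimum, by 1.1 kcal/mol.
B: Next, enthalpy.
A: Here going from electronic energy to enthalpy at B3LYP-D3(BJ)/def2-SVP in the gas phase lowers the barrier, counted from the reactant at its lowest located minimum, by 1.6 kcal/mol.
B: And free energy with plain harmonic modes?
A: The calculation yields an 18.0 kcal/mol barrier in free energy (harmonic, 1 atm) above the reactant at its lowest located minimum at ωB97M-V/def2-TZVP//B3LYP-D3(BJ)/def2-SVP in the gas phase.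
B: With the low modes treated after Grimme?
A: In that treatment, going from electronic energy to free energy (low modes after Grimme, 1 atm) at B3LYP-D3(BJ)/def2-SVP in the gas phase moves the barrier, counted from the reactant at its lowest located minimum, by 0.0 kcal/mol, which counts as about the same.
B: Does the standard state matter?
A: For the harmonic treatment the result is an 18.0 kcal/mol barrier in free energy (harmonic, 1 M) above the reactant at its lowest located minimum at ωB97M-V/def2-TZVP//B3LYP-D3(BJ)/def2-SVP in the gas phase.
B: That leaves the energy of the reaction itself.
A: On that quantity, the blind forecast of -22.0 kcal/mol for the reaction energy in electronic energy between the separate, relaxed molecules of the two sides at ωB97M-V/def2-TZVP//B3LYP-D3(BJ)/def2-SVP in the gas phase lies 3.9 kcal/mol over the calculated value.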